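The forecaster saw two drawn structures, the bonds that change and the atom labels, and no number from any calculation. The reactant is `C[C:1]([CH3:8])=[CH:5]N/[C:4](N)=[CH:3]\O` and the product is `C=C(C)C1NC1(N)CO`.

What has to happen? Reading the drawings, H8 leaves the methyl carbon C8 and ends on C3, so C8-H8 breaks and C3-H8 forms. C4-C5 forms as well. C4 and C5 already share a nitrogen atom, so this new bond closes a ring of three atoms. The reacting atoms H8, C8, C1, C5, C4 and C3 make up a ring of six at the transition state.

How high did the climb look from the drawings alone? The forecaster reasoned that a small ring has to close while a hydrogen atom crosses the six-atom ring. It also reasoned that the chain of conjugation from the oxygen atom through to C1 would be given up in the product. The barrier should therefore stand above that of an ordinary hydrogen transfer of this type.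

Where was the saddle point expected to lie? The forecaster pictured a product of higher energy than the reactant and concluded that the transition state would be late. The hydrogen atom should then sit closer to C3 than to C8, and the bond to C8 should be stretched past its normal length.

What does the geometry look like? The calculation starts from a C8-H8 distance of 1.11 Å at the reactant end of the path. At the saddle point it gives C3-H8 at 1.46 Å and C4-C5 at 2.06 Å and C8-H8 at 1.49 Å at the transition state.

How far have the bonds come? Here bond orders are Wiberg bond orders in the IAO basis and charges are IAO charges, at B3LYP-D3(BJ)/def2-SVP. The calculation finds that C8-H8 has covered 53% of the way to its product bond order at the transition state, and that C3-H8 has covered 49% of the way to its product bond order. For the ring closure, C4-C5 has covered 27% of the way to its product bond order. Over the set, the three forming and breaking bonds have made 43% of their change in bond order on average. As for the sequence, along the path C8-H8 and C3-H8 change together, and along the path C4-C5 lags behind C8-H8.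

How high is the climb? On the convention: unless something else is named, an energy here is an electronic energy at ωB97M-V/def2-TZVP on geometries from B3LYP-D3(BJ)/def2-SVP in the gas phase, and a barrier is counted from the minimum at the reactant end of the path. The calculation gives a barrier of 70.7 kcal/mol in electronic energy above the minimum at the reactant end of the path at ωB97M-V/def2-TZVP//B3LYP-D3(BJ)/def2-SVP in the gas phase. Across the whole step it gives a reaction energy of 11.5 kcal/mol in electronic energy between the minima at the two ends of the path at ωB97M-V/def2-TZVP//B3LYP-D3(BJ)/def2-SVP in the gas phase.

Now the verdicts, item by item. On the barrier: the blind forecast of 44.0 kcal/mol for the barrier in electronic energy above the minimum at the reactant end of the path at ωB97M-V/def2-TZVP//B3LYP-D3(BJ)/def2-SVP in the gas phase came out 26.7 kcal/mol too low. On the place of the saddle point: the blind forecast that the transition state would be late does not hold: the saddle point is central. On the bond to C3: the blind forecast of 1.28 Å for C3-H8 at the transition state came out 0.18 Å too short. On the bond to C8: the forecast of 1.42 Å for C8-H8 came out 0.07 Å too short, which counts as a hit.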